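Two bonds have to be made in `C[N:2]=[N+:3]=[N-:9].C[C:8]#[C:5]c1ccco1>>C[n:2]1[n:3][n:9][c:8](C)[c:5]1-c1ccco1`: N2-C5 and N9-C8. N2 carries a methyl group, C5 the furan ring and C8 a second methyl group. No bond breaks as drawn: N2-N3, N3-N9 and C5-C8 remain as bonds in the product, where N2, N3, N9, C8 and C5 make up a ring of five atoms. As drawn, from left to right, this step is a 1,3-dipolar cycloaddition of an azide to an alkyne.

How high is the saddle point on the way there? Counted from what, and in which kind of energy? One saddle point can carry several correct numbers, and I want to know which one I am reading before I write anything down.

So I start with the plainest convention. Unless something else is named, an energy here is an electronic energy at ωB97M-V/def2-TZVP on geometries from B3LYP-D3(BJ)/def2-SVP in the gas phase and a barrier is counted from the separated molecules. For this step the calculation arrives at a 20.5 kcal/mol barrier above the separated molecules, in electronic energy at ωB97M-V/def2-TZVP//B3LYP-D3(BJ)/def2-SVP in the gas phase.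

Now I go through the other kinds of energy, one at a time. Zero-point energy is the vibrational energy that a molecule keeps even in its lowest state. With that term included, the step stands at a 21.3 kcal/mol barrier above the separated molecules, in electronic energy with zero-point energy at ωB97M-V/def2-TZVP//B3LYP-D3(BJ)/def2-SVP in the gas phase. The next kind of energy brings a 20.9 kcal/mol barrier above the separated molecules, in enthalpy at ωB97M-V/def2-TZVP//B3LYP-D3(BJ)/def2-SVP in the gas phase. Then comes a 33.5 kcal/mol barrier above the separated molecules, in free energy (harmonic, 1 atm) at ωB97M-V/def2-TZVP//B3LYP-D3(BJ)/def2-SVP in the gas phase. The low modes get their own treatment in a 34.1 kcal/mol barrier above the separated molecules, in free energy (low modes after Grimme, 1 atm) at ωB97M-V/def2-TZVP//B3LYP-D3(BJ)/def2-SVP in the gas phase. A change of standard state gives a 32.2 kcal/mol barrier above the separated molecules, in free energy (low modes after Grimme, 1 M) at ωB97M-V/def2-TZVP//B3LYP-D3(BJ)/def2-SVP in the gas phase.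

Each of those figures starts from the separated molecules. What if the count starts somewhere else? The two partners also form a complex, and that minimum is a second place to begin. From there the saddle point stands at a 24.9 kcal/mol barrier above the complex of the two partners, in electronic energy at ωB97M-V/def2-TZVP//B3LYP-D3(BJ)/def2-SVP in the gas phase. The same starting point, in another kind of energy, gives a 26.7 kcal/mol barrier above the complex of the two partners, in free energy (low modes after Grimme, 1 atm) at ωB97M-V/def2-TZVP//B3LYP-D3(BJ)/def2-SVP in the gas phase. How far apart do the two starting points lie? Counted from the complex of the two partners the barrier in electronic energy at B3LYP-D3(BJ)/def2-SVP in the gas phase is 6.0 kcal/mol higher than counted from the separated molecules. One caution: in a basis of this size each partner borrows the other's basis functions once the two are close, which lowers the complex and the transition state by a few kcal/mol against the separated molecules (basis-set superposition).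

Where does the step lead once the ring is closed? The step shows a reaction energy that comes to -70.4 kcal/mol between the minima at the two ends of the path, in electronic energy at ωB97M-V/def2-TZVP//B3LYP-D3(BJ)/def2-SVP in the gas phase. The same path has a reaction energy that comes to -68.4 kcal/mol between the minima at the two ends of the path, in electronic energy at B3LYP-D3(BJ)/def2-SVP in the gas phase.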